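What has to change in `COC(=O)c1cccc[c:6]1[O:8][C:1](C)=[S:9]>>COC(=O)c1cccc[c:6]1[S:9][C:1](C)=[O:8]`, and how far apart do two calculations place its barrier?

C6-S9 has to form and C6-O8 has to break, which means that one bond is made and one is lost at the same ring carbon. As drawn, from left to right, this step is a 1,3 shift of an aryl group from oxygen to sulfur in O-aryl thiono compounds. Let us take the reactant slowly. It is a benzene ring with two neighbouring substituents. One ring carbon carries the methyl ester group, and the carbon next to it, C6, carries O8. That oxygen links the ring to C1, the thiocarbonyl carbon. C1 bears a methyl group and a double bond to the terminal sulfur, S9, which makes the reactant a thionoester of acetic acid. S9 has C1 as its one neighbour, and it reaches C6 through C1 and O8. The product is a thioester. S9 now bridges C6 and C1, and O8 is the terminal atom on C1. O8-C1 rises to a double bond, and C1-S9 drops to a single bond. C6 now bears sulfur in place of oxygen.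

Electronic energies in the gas phase, barriers from the reactant at its lowest located minimum; both levels on geometries from B3LYP-D3(BJ)/def2-SVP. Between B3LYP-D3(BJ)/def2-SVP and B3LYP-D3(BJ)/def2-TZVP this step's barrier moves by -1.9 kcal/mol: from 39.2 kcal/mol to 37.3 kcal/mol. The median move among 253 steps of its class computed alike is -2.3 kcal/mol; eight of ten moves range from -2.5 kcal/mol to -1.9 kcal/mol: this step lies at the upper edge of that span. Take what B3LYP-D3(BJ)/def2-SVP gives for the barrier of a next step computed alike, add the class's median, and the result estimates the B3LYP-D3(BJ)/def2-TZVP barrier within an allowance of 0.4 kcal/mol: the sum lay that near in eight of ten or more of the steps counted. With no median added, this step's two barriers, 39.2 kcal/mol and 37.3 kcal/mol, are 1.9 kcal/mol apart; once the median is added the distance is 0.4 kcal/mol (the sum: 36.9 kcal/mol): within the allowance. This step is itself among the 253 steps counted.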